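Start with the groups that sit on and next to the reacting atoms in this drawing: `C/[CH:9]=[C:4](\N)[NH:6][C:5](=O)O>>[H]/[N:6]=[C:4](\N)[C@@H:9](C)[C:5](=O)O`. In this step, as in every member of its class, a carbon-carbon bond forms, a carbon-nitrogen bond breaks, a carbon-nitrogen single bond becomes a double bond and a carbon-carbon double bond becomes a single bond; the members are steps that start from one molecule, all from two public data sets and recomputed here. The sorting looks at the changing bonds and at which of them share an atom, at nothing beyond in the molecule; the members hold up to 10 non-hydrogen atoms.

What do you have on the left? You have one open-chain molecule with a carbon-carbon double bond, C4-C9. C9 carries a methyl group and one hydrogen. C4 carries an amino group and N6, which puts two nitrogens on that carbon. N6 bears one hydrogen and links to C5. And C5? It is the carbon of a carboxyl group, with its carbonyl oxygen and its hydroxyl group. Between C5 and C9 in the chain stand N6 and C4.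

Which bonds must change between the two drawings? C5-C9 forms and N6-C5 breaks. N6-C4 rises to a double bond, and C4-C9 drops to a single bond. At the saddle point, C4, C5, C9 and N6 form a ring of four atoms.

What does the product have that the reactant lacks? C9 bears four different groups: its hydrogen, the methyl group, C4 and the carboxyl group, and it is drawn as a stereocentre. C4 holds the amino group and a double bond to N6, whose only other neighbour is one hydrogen.

B3LYP-D3(BJ)/def2-SVP, gas phase, for energies, geometries and harmonic frequencies alike; in this class one molecule passes through the saddle point, and both barriers count from the minimum at the reactant end of the path. No vibration is ever at rest; what all of them keep at absolute zero is the zero-point energy, and its change enters the barrier. This step has an electronic barrier of 51.9 kcal/mol; with zero-point energy it stands at 49.4 kcal/mol: a correction of -2.5 kcal/mol. 194 of this class's steps give a median correction of -2.3 kcal/mol; their middle four fifths span -3.1 kcal/mol to -1.6 kcal/mol; the step told here lies inside that range. An estimate for a further step of the class: its electronic barrier with 2.3 kcal/mol taken off, give or take 0.8 kcal/mol; at least four counted steps in five bear that out. On this step the rule predicts 49.6 kcal/mol, the calculation finds 49.4 kcal/mol, 0.2 kcal/mol away, inside the margin.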